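Two bonds have to form in `Cl[C:7]#[N+:1][O-:3].C/[CH:4]=[N:5]/c1ccc(Cl)cc1>>C[C@H:4]1[O:3][N:1]=[C:7](Cl)[N:5]1c1ccc(Cl)cc1`: C7-N5 and O3-C4. None has to break outright. As drawn, from left to right, this step is a 1,3-dipolar cycloaddition of a nitrile oxide to an imine. Partner A is `[O-:3][N+:1]#[C:7]Cl`, which bears N1, O3 and C7, and partner B is `C/[CH:4]=[N:5]/c1ccc(Cl)cc1`, which bears C4 and N5.

Reading the drawing, I see a chlorine on C7, a methyl group and a hydrogen on C4, and a chlorophenyl ring on N5. N5-C4 drops to a single bond. C7-N1 is drawn triple on the left and double on the right. On the left, O3 carries a formal negative charge and N1 a formal positive one; on the right, both formal charges are gone. The product is a five-membered ring of O3, N1, C7, N5 and C4, and the chlorine, the methyl group and the chlorophenyl ring all end up on it.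

That leaves some plain questions. Do the two new bonds grow at the same pace? Which partner hands over electrons? What does it cost to get each molecule into shape, and how high is the climb?

Start with the geometry. The optimised saddle point has 2.05 Å for C7-N5 and 2.50 Å for O3-C4 at the transition state. Set that beside the finished ring, which has C7-N5 measuring 1.38 Å at the product end of the path and O3-C4 measuring 1.43 Å.

The bond orders are of Wiberg's kind, in the IAO basis and the charges are IAO charges, at B3LYP-D3(BJ)/def2-SVP. How far has each new bond come in those terms? C7-N5 has made 27% of its change in bond order at the transition state, and O3-C4 has made 15% of its change in bond order. On average the two forming bonds stand at 21% of their change in bond order, and this is an early transition state. The multiple bonds of the two partners are still there in that structure, with a C7-N1 bond order of 2.05 at the transition state and an N5-C4 bond order of 1.69.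

Which partner hands over electrons? In the calculation, partner B has given up 0.12 e of charge at the transition state. On the orbital side, the gap from the HOMO of partner A to the LUMO of partner B at B3LYP-D3(BJ)/def2-SVP, 6.0 eV, is larger than the gap from the HOMO of partner B to the LUMO of partner A at B3LYP-D3(BJ)/def2-SVP, 5.7 eV.

Now for the energies: barriers are counted from the complex of the two partners; unless something else is named they are given in electronic energy with zero-point energy, in the gas phase, at ωB97M-V/def2-TZVP//B3LYP-D3(BJ)/def2-SVP. What does it cost to bend each partner into its saddle-point shape? Here, the electronic distortion energy of partner A at B3LYP-D3(BJ)/def2-SVP in the gas phase, 16.0 kcal/mol, is larger than that of partner B, 1.2 kcal/mol. Against that cost stands an electronic interaction energy of -15.9 kcal/mol between the two distorted partners at the transition state at B3LYP-D3(BJ)/def2-SVP in the gas phase.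

How high is the climb? The calculation gives a barrier of 12.6 kcal/mol in electronic energy with zero-point energy above the complex of the two partners at ωB97M-V/def2-TZVP//B3LYP-D3(BJ)/def2-SVP in the gas phase. And where does the step end, once the ring is closed? The path finishes with a reaction energy of -42.6 kcal/mol in electronic energy with zero-point energy between the minima at the two ends of the path at ωB97M-V/def2-TZVP//B3LYP-D3(BJ)/def2-SVP in the gas phase.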